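In which ring of atoms do the bonds change in the step `C=[C:8](/[CH:9]=[N:7]\O)[CH:3](C)[CH3:1]>>C[CH:3]=[CH2:1].C=[C:8]=[CH:9][NH:7]O`, and what sits on each of those atoms? A hydrogen-nitrogen bond forms, a carbon-carbon bond breaks, a carbon-hydrogen bond breaks, two carbon-carbon single bonds become double bonds and a carbon-nitrogen double bond becomes a single bond: this step and the other members of its class, steps that start from one molecule, taken from a public data set and computed anew, share this pattern of bonds. For the class it counts which bonds change and which of them share an atom, nothing else in the molecule; no member has more than 9 non-hydrogen atoms. At the saddle point the reacting atoms form a ring of six: H1, N7, C9, C8, C3 and C1. The single reactant, `C=[C:8](/[CH:9]=[N:7]\O)[CH:3](C)[CH3:1]`, is an oxime: N7 bears a hydroxyl group and is double-bonded to C9, which bears one hydrogen. C8 is bonded to C9 and to C3, and it carries a terminal methylene group by a double bond. C3 bears one hydrogen and two methyl groups, and one of these methyl groups is C1, whose three hydrogens include H1. The N7-H1 bond forms and the C1-H1 bond breaks in the same step, and the C3-C8 bond breaks, which parts the molecule in two. C3-C1 rises to a double bond in propene, `[CH2:1]=[CH:3]C`, where C3 now bears a methyl group and one hydrogen and C1 two hydrogens. C8-C9 rises to a double bond and C9-N7 drops to a single bond in the allene `C=[C:8]=[CH:9][NH:7]O`, where C8 now carries two double bonds and N7 bears the former H1 beside its hydroxyl group. B3LYP-D3(BJ)/def2-SVP, gas phase, for energies, geometries and harmonic frequencies alike; in this class one molecule passes through the saddle point, and both barriers count from the minimum at the reactant end of the path. Vibrations keep half a quantum each even at absolute zero: the zero-point energy; its change on the way to the saddle point goes into the barrier. In electronic energy the barrier is 74.8 kcal/mol, with zero-point energy 69.1 kcal/mol: this step's correction comes to -5.7 kcal/mol. 33 steps of the class are counted: their median correction is -4.7 kcal/mol, and four of five run from -5.4 kcal/mol to -3.7 kcal/mol; this step's correction lies under that range. To estimate a further step of this class, take 4.7 kcal/mol off its electronic barrier and expect to be within 1.0 kcal/mol, as for at least four in five counted steps. Here: 74.8 kcal/mol less 4.7 kcal/mol leaves 70.1 kcal/mol, against 69.1 kcal/mol computed: 1.0 kcal/mol apart, inside the margin; the margin is the longer of that range's two sides from the median, so a step beyond the end nearer the median can still lie inside it.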